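Faced with `O[C@H]1[C@@H]([C@H]([C@H](n2c(nc(N)c(c2)[C:9]#[CH:5])=O)O[C@@H]1CO)O)O.c1c([N:6]=[N+:7]=[N-:3])ccc(c1)OC>>c1(-[n:6]2[cH:5][c:9](-c3cn(c(=O)nc3N)[C@H]3[C@@H]([C@H]([C@H](O)[C@H](O3)CO)O)O)[n:3][n:7]2)ccc(cc1)OC`, the forecaster thought that the main cost would lie in bending the azide and the alkyne and in losing the linear conjugation of the azide.

The reaction is a cycloaddition of an azide to a terminal alkyne that gives the 1,4-triazole.

What changes in the drawing? The product holds a new ring of five atoms. The new bonds are C5-N6 and C9-N3. In the substrate, C5 bears hydrogen and C9 bears the ring with the amino group. In the anisyl azide, N6 bears the aryl group.

How high should the barrier be? The forecaster reasoned that the methoxy group and the amino group would change it only slightly, since neither partner would be strongly polarised. The conjugating ring might lower it a little. The forecaster also reasoned that the hydroxyl and amino groups of the substrate would hold the azide, and that some of this binding would be lost at the saddle point. That loss should push the barrier up a little.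

Which forming bond should be the shorter one? The forecaster expected C5-N6 to be the shorter of the two at the transition state. It reasoned that the terminal carbon C5 could approach its partner closely. The forecaster argued that the ring and the neighbouring amino group would make C9 harder to reach, and that C9-N3 would be the longer bond.

How much does the step cost, then? Both geometries and energies were computed with OrbMol v2, which is a neural network potential. The potential aims to copy ωB97M-V/def2-TZVPD. A small network taught on like steps at the potential's target DFT level corrected geometries and energies alike. Energies are gas-phase electronic energy, counted from the complex of the two partners. The change as drawn carries a -65.0 kcal/mol reaction energy between the minima at either end. The computation yields a barrier of 24.1 kcal/mol. The blind guess of 23.0 kcal/mol for the barrier lay 1.1 kcal/mol too low. The barrier is counted from a single conformer and arrangement of the partners, and a lower one is not ruled out.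

Next comes the saddle point itself, and how far its bonds have changed. GFN2-xTB gave the Wiberg bond orders and the charges. The two new bonds stand at C5-N6 with a bond order of 0.25 at the saddle and C9-N3 with a bond order of 0.24. The alkyne carbons show C5-C9 with a bond order of 2.51. The azide nitrogens show N6-N7 with a bond order of 1.45 and N7-N3 with a bond order of 2.09.

What distances belong to the new bonds? The product has C5-N6 measuring 1.35 Å at the product end and C9-N3 measuring 1.36 Å in the path's last minimum. The computed saddle point has C5-N6 at 2.11 Å at the saddle. The forecast of 2.05 Å for C5-N6 turned out 0.06 Å too short. At the carbon that bears the ring, the computed structure has C9-N3 at 2.20 Å at the saddle point. The guess of 2.27 Å for C9-N3 was 0.07 Å too long.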